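The problem concerns the step `C[C@@H:8]([OH:4])[N:5](N)[OH:3]>>C[C@H:8]([OH:3])[N:5](N)[OH:4]`, in which two hydroxyl groups on neighbouring atoms change places within one molecule. What follows is electronic energy at B3LYP-D3/TZVP in the gas phase wherever nothing else is named, with each barrier counted from the reactant as the data set optimised it on its own. The energies are the RGD1 data set's own, at B3LYP-D3/TZVP; the set assigned the saddle point to this reaction with a trained classifier and reports no path followed from it at a DFT level; bond orders and charges are ours, at B3LYP-D3(BJ)/def2-SVP on the data set's geometries. How high is the barrier, and what is the reaction energy?

The solution begins with the drawn structures. In the reactant `C[C@@H:8]([OH:4])[N:5](N)[OH:3]`, the carbon C8 carries a methyl group, a hydrogen, the hydroxyl oxygen O4 and the nitrogen N5. The nitrogen N5 carries an amino group and the hydroxyl oxygen O3. In the product `C[C@H:8]([OH:3])[N:5](N)[OH:4]`, O3 stands on C8 and O4 stands on N5, and the stereodescriptor at C8 is inverted. Four bonds change between the two pictures: N5-O3 breaks, C8-O4 breaks, N5-O4 forms and C8-O3 forms. C8 and N5 stay bonded to each other on both sides. The reacting atoms C8, O3, N5 and O4 form a ring of four atoms at the saddle point.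

The two sides have the same atoms in the same kinds of bonds. For the energy balance the calculation gives a reaction energy of 0.0 kcal/mol in electronic energy at B3LYP-D3/TZVP in the gas phase (between the molecules of the two sides, each as the data set optimised it on its own).

What remains is the height of the barrier and the shape of the saddle point. The forecaster reasoned that a four-centre exchange of two single bonds is electronically unfavourable, with poor orbital overlap in the small ring. The forecaster argued that the lone pairs on the two oxygens and on N5 would get in one another's way. The forecaster thought that the substituents should help somewhat. In the forecaster's view the hydroxyl group and N5 would feed electron density into C8 as its bond to O4 stretches, a mistake as to the hydroxyl group, since the only hydroxyl substituent on C8 is the departing O4 itself. The forecaster held that the amino group on N5 would steady positive character at N5 as O3 departs. The forecaster weighed these aids against the cost of the four-centre arrangement and guessed the barrier from that balance. The forecaster reasoned that the near symmetry of the exchange should make the two partial bonds at nitrogen about equally long. Both were expected to be stretched beyond an ordinary nitrogen-oxygen single bond yet still within bonding range.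

For the climb the calculation gives a barrier of 58.9 kcal/mol in electronic energy at B3LYP-D3/TZVP in the gas phase (above the reactant as the data set optimised it on its own). On this quantity, the blind forecast of 48.0 kcal/mol for the barrier in electronic energy at B3LYP-D3/TZVP in the gas phase (above the reactant as the data set optimised it on its own) came out 10.9 kcal/mol too low. For the back reaction the calculation gives a reverse barrier of 58.9 kcal/mol in electronic energy at B3LYP-D3/TZVP in the gas phase (above the product as the data set optimised it on its own).

Next comes the geometry of the four-membered ring, for which the calculation places N5-O4 at 2.13 Å and C8-O3 at 1.90 Å and N5-O3 at 2.15 Å and C8-O4 at 1.88 Å at the transition state. On the forming bond at nitrogen, the forecast of 1.85 Å for N5-O4 came out 0.28 Å too short. On the breaking bond at nitrogen, the forecast of 1.85 Å for N5-O3 came out 0.30 Å too short.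

How much bonding is left in this ring? For what follows, charges are IAO charges and bond orders are Wiberg bond orders in the IAO basis, at B3LYP-D3(BJ)/def2-SVP on the data set's geometries. Among the two forming bonds, the bond order of C8-O3 at the transition state, 0.39, is larger than that of N5-O4, 0.22. Among the two breaking bonds, the bond order of N5-O3 at the transition state, 0.25, is smaller than that of C8-O4, 0.43. On how far the breaking bonds have come: N5-O3 has made 77% of its change in bond order at the transition state, and C8-O4 has made 57% of its change in bond order. Over the whole ring, the four forming and breaking bonds have made 48% of their change in bond order on average, and this is a central transition state. The charges at the ring atoms come out as -0.68 e on O3 at the transition state, -0.70 e on O4 and 0.21 e on C8.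

The answer: a barrier of 58.9 kcal/mol in electronic energy at B3LYP-D3/TZVP in the gas phase (above the reactant as the data set optimised it on its own); a reaction energy of 0.0 kcal/mol in electronic energy at B3LYP-D3/TZVP in the gas phase (between the molecules of the two sides, each as the data set optimised it on its own).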